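On the aldehyde side of `C=[C:6](C)[CH:3]=O.C[NH:4]C>>C=[C:6](C)[N:4](C)C.O=[CH2:3]`, the carbonyl carbon C3 carries one hydrogen and is bonded to C6, and C6 carries a methyl group and a methylene end through its carbon-carbon double bond; on the amine side, N4 carries two methyl groups and H4. This step is classed by the bonds that change in it: a carbon-hydrogen bond forms, a carbon-nitrogen bond forms, a carbon-carbon bond breaks and a hydrogen-nitrogen bond breaks; the other members are steps that start from two molecules, taken from a public data set and computed anew, that share this pattern. Of a structure only the changing bonds, and which of them have an atom in common, decide on membership; 10 non-hydrogen atoms is the largest member's size. The aldehyde is methacrolein, an open-chain molecule whose formyl group stands on an alkene carbon. The amine is dimethylamine, a secondary amine with H4 as the single hydrogen on nitrogen. Neither reactant bears a formal charge. Two bonds break: C6-C3, which joins the formyl carbon to the alkene carbon, and N4-H4. Two bonds form: N4-C6 and H4-C3. At the saddle point C3, C6, N4 and H4 form a ring of four atoms. The new N4-C6 bond gives an enamine, in which C6 bears the dimethylamino group beside its methyl group and methylene end, and N4 bears no hydrogen. The new H4-C3 bond gives formaldehyde, whose carbon C3 bears two hydrogens. Barriers from the separated molecules, in electronic energy, in the gas phase, on geometries optimised at B3LYP-D3(BJ)/def2-SVP. At B3LYP-D3(BJ)/def2-SVP this step's barrier is 75.1 kcal/mol, at ωB97M-V/def2-TZVP 78.6 kcal/mol: a move by +3.5 kcal/mol. That move has a median of +7.3 kcal/mol in its class (90 steps computed alike) and runs from +3.6 kcal/mol to +8.7 kcal/mol in eight of ten: this step lies under the lower end of that span. In eight of ten or more of these steps the class's median, added to the barrier at B3LYP-D3(BJ)/def2-SVP, gave the barrier at ωB97M-V/def2-TZVP to within 3.7 kcal/mol: on a next step of the class computed alike allow for that much. On this step itself the barrier at B3LYP-D3(BJ)/def2-SVP lies 3.5 kcal/mol from the one at ωB97M-V/def2-TZVP; the median added brings it to 82.4 kcal/mol, 3.8 kcal/mol away: outside the allowance; for this one step adding the median widens the miss. This step is itself among the 90 steps counted.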